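The starting ether is `C[C:1](=[CH2:8])[O:2][CH2:5]/[CH:3]=[CH:7]/c1cccc([N+](=O)[O-])c1`. C1 carries a methyl group and stands in a double bond to the methylene end C8. C1 is also bonded to the ether oxygen O2. Beyond O2 lies the methylene carbon C5, which is bonded to C3, and C3 stands in a double bond to C7. C7 bears one hydrogen and the nitrophenyl group, whose nitro group sits meta to C7 on the ring. The double bond C3-C7 is drawn trans.

What must happen to these atoms? The product is `[CH2:5]=[CH:3][C@@H:7]([CH2:8][C:1](C)=[O:2])c1cccc([N+](=O)[O-])c1`, a ketone in which C7 carries both a vinyl group and the nitrophenyl group. The change as drawn is `C[C:1](=[CH2:8])[O:2][CH2:5]/[CH:3]=[CH:7]/c1cccc([N+](=O)[O-])c1>>C[C:1]([CH2:8][C@@H:7](c1cccc([N+](=O)[O-])c1)[CH:3]=[CH2:5])=[O:2]`. The bond C8-C7 forms and O2-C5 breaks. C1-O2 rises to a double bond, C5-C3 rises to a double bond, C8-C1 drops to a single bond and C3-C7 drops to a single bond.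

Where is the fork, if both paths make and break the same bonds? It lies in the shape, and the two paths go by the names chair and boat. On each path C8, C1, O2, C5, C3 and C7 form a ring of six atoms at the transition state. On the chair path these atoms lie roughly as in the chair form of cyclohexane, on the boat path roughly as in its boat form.

What would one expect of the two shapes from the structures alone? The forecaster reasoned that the chair would keep the two three-atom halves staggered and their nonbonded ends apart. The forecaster argued that the boat would eclipse the halves and press C1 toward C3 across the ring. The forecaster thought that the nitrophenyl group on C7 would sit outward at no cost in the chair. It reasoned that the same group would run into the other half of the ring in the boat. The forecaster expected that the chair path would have the lower barrier, and it guessed a figure for the gap.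

Here the level is ωB97M-V/def2-TZVP//B3LYP-D3(BJ)/def2-SVP in the gas phase, energies are told in electronic energy and a barrier is measured from the reactant at its lowest located minimum, save where something else is named. On the two barriers, the blind forecast that the chair path would have the lower barrier holds: the barrier in electronic energy above the reactant at its lowest located minimum at ωB97M-V/def2-TZVP//B3LYP-D3(BJ)/def2-SVP in the gas phase on the chair path, 33.2 kcal/mol, is lower than that on the boat path, 36.2 kcal/mol. The blind forecast of 5.0 kcal/mol for the gap by which the chair path would lie below the other, both barriers taken in electronic energy above the reactant at its lowest located minimum at ωB97M-V/def2-TZVP//B3LYP-D3(BJ)/def2-SVP in the gas phase, came out 2.0 kcal/mol too large, which counts as a hit.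

Which path does the calculation favour, then? The chair path is favoured over the boat path, of the paths computed, and the barrier in electronic energy above the reactant at its lowest located minimum at ωB97M-V/def2-TZVP//B3LYP-D3(BJ)/def2-SVP in the gas phase of the chair path lies 3.0 kcal/mol below that of the boat path.

How far have the bonds come at the two transition states? For that question, by bond order is meant the Wiberg bond order in the IAO basis, by charge the IAO charge, at B3LYP-D3(BJ)/def2-SVP. The transition state is central in both paths. Taken bond by bond, at the chair transition state, O2-C5 is further along than C8-C7, and at the boat transition state, O2-C5 is further along than C8-C7. The two paths are about the same in the mean share of their change in bond order that the two forming and breaking bonds have made, the charge on C8, the charge on O2, the charge on C5 and the charge on C7, all at the transition state.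

What sets the two saddle points apart? In the timing of the two bonds, the synchronicity at the chair transition state, 0.70, is larger than that at the boat transition state, 0.63.

And the end points of the two paths? Both run from the one ether to the one ketone as drawn: the reaction energy in electronic energy between the reactant and the product, each at its lowest located minimum at ωB97M-V/def2-TZVP//B3LYP-D3(BJ)/def2-SVP in the gas phase on the boat path, -17.4 kcal/mol, and that on the chair path, -17.4 kcal/mol, are about the same.

There is a second pair of barriers to set beside the first: the barrier in electronic energy above the reactant at its lowest located minimum at B3LYP-D3(BJ)/def2-SVP in the gas phase on the boat path, 30.0 kcal/mol, is higher than that on the chair path, 28.1 kcal/mol.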